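We begin at the reactant end of the path, with `CC(=O)[C:6]1=[CH:3][CH2:7][C:2](=O)[O:5][CH2:8]1` on the board. Let us walk round the ring. C6 carries the acetyl group and is double-bonded to C3. C3 is bonded to the methylene carbon C7, and C7 to the carbonyl carbon C2. C2 is bonded to the ring oxygen O5, O5 to the methylene carbon C8, and C8 back to C6. That is a ring of six atoms, five carbons and one oxygen.

As drawn, from left to right, this step is a retro-hetero-Diels-Alder loss of carbon dioxide from a 3,6-dihydro-2-pyranone to a diene.

On the right of the arrow we write `CC(=O)[C:6]([CH:3]=[CH2:7])=[CH2:8]` and `O=[C:2]=[O:5]`. Now we compare the two sides, bond by bond. C7-C2 breaks and C8-O5 breaks, so the ring is cut in two places, and C2 leaves with O5 and its carbonyl oxygen as carbon dioxide. O5-C2 rises to a double bond. In the carbon piece that stays behind, C7-C3 rises to a double bond, C6-C8 rises to a double bond, and C3-C6 drops to a single bond. The acetyl group stands on C6 on both sides of the arrow.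

That leaves several things open. How high does the path go? Where, on the stretch in which these bonds change, does the transition state lie? Does the path pass through an intermediate? And do the two breaking bonds, C7-C2 and C8-O5, change together or one after the other?

We need our conventions up now. Unless something else is named, an energy here is an electronic energy at B3LYP-D3(BJ)/def2-SVP in the gas phase, and a barrier is counted from the minimum at the reactant end of the path. Also, the bond orders are of Wiberg's kind, in the IAO basis.

Let us go to the middle of the stretch and look at the two breaking bonds, each with its distance and its bond order. In the calculation, at 50% of the stretch of the path in which the bonds change the electronic energy at B3LYP-D3(BJ)/def2-SVP in the gas phase is 38.4 kcal/mol above the minimum at the reactant end of the path, with C7-C2 at 1.82 Å (bond order 0.57), C8-O5 at 2.09 Å (0.33).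

How high is the path, then? The computed step has a 38.4 kcal/mol barrier in electronic energy above the minimum at the reactant end of the path at B3LYP-D3(BJ)/def2-SVP in the gas phase. Right beside it we write a 43.4 kcal/mol barrier in electronic energy above the minimum at the reactant end of the path at ωB97M-V/def2-TZVP//B3LYP-D3(BJ)/def2-SVP in the gas phase.

Where does the saddle point lie? The transition state comes at 51% of the stretch of the path in which the bonds change, and judged by how far the bond changes have come, the transition state is central. And the question of an intermediate? The path runs in one stage.

Now we set the two breaking bonds against each other. At the transition state, C7-C2 is less advanced than C8-O5. Along the stretch, C8-O5 is half changed at 41% of the stretch of the path in which the bonds change, and C7-C2 is half changed at 55% of that stretch.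

We move on along the path and keep our eyes on the same two atom pairs, C7 with C2 and C8 with O5, and on what remains of their bond orders. The calculation has this: at 97% of the stretch of the path in which the bonds change the electronic energy at B3LYP-D3(BJ)/def2-SVP in the gas phase is 17.0 kcal/mol above the minimum at the reactant end of the path, with C7-C2 at 2.37 Å (bond order 0.08), C8-O5 at 2.40 Å (0.03).

The point at 97% of that stretch is not the path's end: its energy stands 17.9 kcal/mol above the minimum at the product end of the path. The step as a whole has a reaction energy in electronic energy between the minima at the two ends of the path at B3LYP-D3(BJ)/def2-SVP in the gas phase that comes to -0.9 kcal/mol.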